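Notes to self, starting with the substituents. In the alkene `CC(C)O[CH:5]=[C:6](C)C`, C5 carries an isopropoxy group through its oxygen, plus one hydrogen, and C6 carries two methyl groups and no hydrogen. The other molecule, `[N-:4]=[N+:9]=[O:7]`, is a chain of three atoms: N4 at one end with the formal minus charge, N9 in the middle with the formal plus charge, O7 at the other end. The whole step with its labels: `[N-:4]=[N+:9]=[O:7].CC(C)O[CH:5]=[C:6](C)C>>CC(C)O[C@H:5]1[O:7][N:9]=[N:4][C:6]1(C)C`. As drawn, from left to right, this step is a 1,3-dipolar cycloaddition of nitrous oxide to an alkene.

Two molecules stand on the left, one on the right. That one product molecule, `CC(C)O[C@H:5]1[O:7][N:9]=[N:4][C:6]1(C)C`, is a neutral ring of five atoms, built from the three atoms of the chain and the two alkene carbons. Two bonds are new on the product side: O7-C5 joins the oxygen end of the chain to the carbon with the isopropoxy group, and N4-C6 joins the nitrogen end to the carbon with the two methyl groups. C5-C6 drops to a single bond, and O7-N9 drops to a single bond too. The formal charges on N4 and N9 are gone in the product. C5 now carries two oxygens, O7 in the ring and the isopropoxy oxygen outside it, and it is drawn as a stereocentre with one configuration. C6 ends up as a ring carbon with both methyl groups and the new bond to N4.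

Everything here is at B3LYP-D3(BJ)/def2-SVP in the gas phase, the geometries and harmonic frequencies too; the two reaction energies told here are taken between the separate, relaxed molecules of the two sides, as the product side's energy less the reactant side's; throughout this class two molecules become one; 298.15 K, every species an ideal gas at 1 atm. In electronic energy the reaction energy is -12.8 kcal/mol, in free energy 2.3 kcal/mol: this step's correction comes to +15.1 kcal/mol. +13.3 kcal/mol is the entropy term by itself: two freely moving molecules have become one, which trades translation and rotation for vibration; the remaining +1.8 kcal/mol of the correction comes from zero-point energy and thermal enthalpy. Over 22,021 computed steps of every class in which two molecules become one (up to 28 non-hydrogen atoms), the corrections centre on a median of +18.1 kcal/mol, with four in five between +16.1 kcal/mol and +19.7 kcal/mol; so a step of no known class is estimated by its electronic reaction energy plus 18.1 kcal/mol, with 2.0 kcal/mol as the margin. That count is mostly of cycloadditions, though, and a whole class of any kind can lie outside its margin, often at about 15 kcal/mol. In this class by itself 152 steps are counted: a median correction of +14.3 kcal/mol, with four in five from +13.6 kcal/mol to +15.3 kcal/mol; this step's own correction lies inside that range. On a further step of the class the estimate of the reaction energy in free energy is its electronic reaction energy plus 14.3 kcal/mol, give or take 1.0 kcal/mol, as far as that range reaches from the median; it is the correction's spread that the margin measures: how accurate the reaction energy is at this level is another matter. The coarser rule, worked on this step, gives 5.3 kcal/mol where the calculation has 2.3 kcal/mol: 3.0 kcal/mol apart, outside the coarser rule's margin of 2.0 kcal/mol. With the class's median instead, -12.8 kcal/mol plus 14.3 kcal/mol makes 1.5 kcal/mol, 0.8 kcal/mol away from the computed 2.3 kcal/mol, inside the class's margin of 1.0 kcal/mol; on this step the class's rule is the closer of the two. On the same geometries ωB97M-V/def2-TZVP gives this step an electronic reaction energy of -18.3 kcal/mol. In free energy that makes -3.2 kcal/mol, so the sign there depends on the level.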